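`C(C)(C)S(=O)([N:6]1[CH2:4][CH2:2][CH:7]([CH2:3][CH2:1]1)[C:5](O)(c1ccccc1)c1ccccc1)=O`

This molecule has a piperidine ring and a pair of phenyl rings, joined through a single carbon: C5 carries both phenyls and a hydroxyl, and it hangs on ring carbon C7. Opposite it, N6 carries a sulfonyl group with an isopropyl on sulfur.

`C(C)(C)S(=O)([N:6]1[CH2:4][CH2:2][CH:7]([CH2:3][CH2:1]1)[C:5](O)(c1ccccc1)c1ccccc1)=O`

The moving part is the ring itself, C1-C3-C7-C2-C4-N6. No bond forms or breaks: this is a piperidine ring passing out of its chair. Reading round the ring, C7 and N6 sit opposite each other, with C3 and C1 along one side and C2 and C4 along the other. N6 is the sole ring atom that is not carbon. OrbMol v2 (a neural network potential) gave both geometries and energies. C5, with its phenyls and hydroxyl, lies outside the moving part, as does the whole sulfonyl group on N6.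

The forecaster started from a cyclohexane-like ring twisting over a half-chair-like crest and took that carbocyclic cost as the baseline. The strongly withdrawing sulfonyl group on N6 looked set to flatten that nitrogen and soften the torsions around it, which ought to take something off both the crest and the twist-boat. The isopropyl on sulfur was expected simply to rotate away and follow. The diphenyl carbinol carbon C5 was the main concern, but the forecaster reasoned that it could hold a pseudo-equatorial position in the twist-boat, with the phenyls brushing the hydrogens on C3 and C2 a bit more, partly offsetting the nitrogen's softening. A reach of the hydroxyl toward a sulfonyl oxygen seemed to need a flagpole-like geometry that this twist form did not offer, so no real hydrogen bond stabilisation was counted, and dispersion between phenyls and ring was taken to change little. The commitment was a barrier just under the carbocyclic value and a modestly endothermic end point.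

Geometry goes first in these notes, then energies, then the scorecard. In the chair, C5 on C7 is equatorial. The ring sets out as a chair and finishes as a twist-boat. At the transition state the total pucker of the ring comes to 0.61 Å; it is 0.58 Å in the chair and 0.78 Å in the twist-boat. The angle sum at N6 moves from about 350° through 360° in the transition state to about 350°.

The zero is the starting form, with gas-phase electronic energy. The path crosses a saddle point 7.8 kcal/mol above the start. The path was followed from a single starting conformer. The step ends 2.7 kcal/mol above its start. My tally adds 5.1 kcal/mol for the reverse step. The potential was trained to match ωB97M-V with def2-TZVPD.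

Scorecard time. The guess of 10.0 kcal/mol for the barrier lay 2.2 kcal/mol too high. The guess for end minus start, 5.0 kcal/mol, lay 2.3 kcal/mol too high. The step ends before the opposite chair, which was left out.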